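How high is the barrier when the pyrrolidine attacks this chlorinated ring, and how far have the two bonds changed at the transition state?

Seeing `Fc1cc(F)c(c(c1)F)-c1[c:9]([Cl:6])nc2ncnn2c1N1CCCCCC1.[NH:4]1CCCC1>>c12ncnn1c(c(-c1c(cc(cc1F)F)F)[c:9](n2)[NH+:4]1CCCC1)N1CCCCCC1.[Cl-:6]`, the forecaster thought of nitrogen N4 attacking the chlorine-bearing carbon C9 of an electron-poor ring. The forecaster reasoned that the adjacent ring nitrogen and the fused triazole should draw density away from C9. It reasoned that the azepane nitrogen should push some density back. The forecaster judged the gas phase to be the main difficulty. The neutral partners would have to develop positive charge on nitrogen and negative charge on the ring and then on chloride. Nothing would stabilise that separation except an internal contact between the new nitrogen-hydrogen group and the chloride. The forecaster concluded that this cost should outweigh the electron deficiency of the ring in setting the barrier. The forecaster argued that the product would be an ion pair of high energy. A product of that kind should pull the transition state toward the product side. The forecaster pictured the new C9-N4 bond as largely formed. It expected C9-Cl6 to be clearly stretched, with chloride departing toward the amine hydrogen.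

Now let us open the calculation, one question at a time.

What happens here is an attack of a neutral amine on a heteroaryl carbon that bears chlorine.

The source of both geometries and energies is OrbMol v2 (a neural network potential).

Throughout, gas-phase electronic energy is meant, counted from the complex of both partners, save where noted.

In the drawn product C9-N4 has formed and C9-Cl6 is broken; N4 carries a formal positive charge and chloride is a separate ion. The step as drawn carries a 9.6 kcal/mol reaction energy, from the first minimum to the last, the products staying together as an ion pair. So how high is the climb to the saddle point? The calculation arrives at a barrier of 22.8 kcal/mol. The blind guess of 30.0 kcal/mol for the barrier ended up 7.2 kcal/mol too high. The path started from one starting conformer.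

Your second question concerns the two bonds, and a word on bond orders comes in here: the charges and the Wiberg bond orders were taken from GFN2-xTB. The saddle point shows a C9-N4 bond order of 0.57 at the saddle beside a C9-Cl6 bond order of 0.81.

Look now at the new bond in the optimised structures. Here we have C9-N4 measuring 1.49 Å at the path's end and a C9-N4 distance of 1.77 Å in the transition state. The guess of 1.70 Å for C9-N4 proved 0.07 Å too short.

The bond to chlorine is the remaining one to examine. For it the computation gives C9-Cl6 of length 1.74 Å at the path's reactant end and a C9-Cl6 distance of 1.88 Å in the transition state. The guess of 2.30 Å for C9-Cl6 was 0.42 Å too long. The potential stands in for ωB97M-V in def2-TZVPD. The energy of the saddle point was lowered by three tenths of a kcal/mol, to agree with DFT on like steps.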